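In the reactant `C/[N:9]=[CH:3]/[C:6](OC(F)(F)F)=[CH:7]\[O:1][SiH:8](C)C`, O1 carries a dimethylsilyl group, whose silicon atom Si8 bears one hydrogen and two methyl groups, and N9 carries one methyl group and is doubly bonded to C3. The chain C3, C6, C7 links the two heteroatoms: C3 and C7 each bear one hydrogen, and C6 bears a trifluoromethoxy group. The product is `C[N:9](/[CH:3]=[C:6](/OC(F)(F)F)[CH:7]=[O:1])[SiH:8](C)C`. The step drawn here, read from left to right, is a 1,5-shift of a silyl group from oxygen to nitrogen. The reactant is an imine at its nitrogen end and a silyl enol ether at its oxygen end, with a carbon-carbon double bond between C6 and C7. The product is an aldehyde at C7 and an enamine at N9, whose three partners are the methyl group, Si8 and C3. On the product side, N9-Si8 is the new bond, and O1-Si8 is gone: Si8 passes from O1 to N9. N9-C3 drops to a single bond, and C3-C6 rises to a double bond. C6-C7 drops to a single bond, and C7-O1 rises to a double bond. O1 is bonded to C7 alone in the product, as the carbonyl oxygen. The trifluoromethoxy group on C6 stands on the new carbon-carbon double bond, and C6 also carries the aldehyde carbon C7. The geometries come from B3LYP-D3(BJ)/def2-SVP and stay the same at both levels; each reaction energy is taken between the reactant and the product, each at its lowest located minimum; electronic energies in the gas phase are used throughout. The reaction energy of this step is -1.4 kcal/mol at B3LYP-D3(BJ)/def2-SVP, 0.4 kcal/mol at B3LYP-D3(BJ)/def2-TZVP: the reaction energy shifts by +1.8 kcal/mol; so the reaction energy changes sign with the level. Within the class, over 38 counted steps, the median shift is +1.5 kcal/mol, with eight of ten between +1.1 kcal/mol and +2.2 kcal/mol; this step, one of those counted, lies inside that span. With a further step of this class in hand, the estimate of the reaction energy at B3LYP-D3(BJ)/def2-TZVP is the value at B3LYP-D3(BJ)/def2-SVP plus 1.5 kcal/mol, usually to within 0.7 kcal/mol (how far that span reaches from its median); the margin is on the shift between the two levels alone, not on how accurate either level is. For this step the rule yields -1.4 kcal/mol plus 1.5 kcal/mol, that is 0.1 kcal/mol; at B3LYP-D3(BJ)/def2-TZVP the calculation gives 0.4 kcal/mol; the difference, 0.3 kcal/mol, is inside the margin; the rule aside, 1.8 kcal/mol separates the value at B3LYP-D3(BJ)/def2-SVP from the value at B3LYP-D3(BJ)/def2-TZVP.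

How often such an estimate holds was counted on some computed cases of the class; for further cases it may hold less often.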